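`N#C[C:4]#[N+:7][O-:8].CO/[CH:9]=[CH:3]\C`

Let us write the bonds on the board. Two bonds have to form: C4-C3 and O8-C9. Nothing is marked as breaking; the other two entries are changes of bond order. As drawn, the triple bond C4-N7 drops to a double bond, and the double bond C3-C9 drops to a single bond. N7-O8 is drawn single on both sides, and we give it no word of our own.

Now the two molecules. One partner is `N#C[C:4]#[N+:7][O-:8]`: C4 carries a cyano group and is triply bonded to N7, which bears a formal positive charge, and O8 at the end bears the formal negative charge. The other partner is `CO/[CH:9]=[CH:3]\C`: C9 carries the methoxy group, C3 carries the methyl group, and the two substituents stand on the same side of the double bond. The product is `CO[C@H:9]1[O:8][N:7]=[C:4](C#N)[C@H:3]1C`, a ring of five atoms as drawn, made of C9, O8, N7, C4 and C3. In it the cyano group still sits on C4, the methoxy group on C9 and the methyl group on C3.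

What do we want to know as we walk along the path? How high is the climb? Where on the path does the top lie? And do the two new bonds close in the same stride, or one after the other?

We need conventions for what is coming. For the energies, energies are given in electronic energy at B3LYP-D3(BJ)/def2-SVP in the gas phase, unless something else is named, and a barrier is counted from the complex of the two partners. For the bonding, the charges are IAO charges and the bond orders are of Wiberg's kind, in the IAO basis.

We start at the reactant end and look at two distances, from C4 across to C3 and from O8 across to C9, with the energy beside them. The calculation finds that at 2% of the stretch of the path in which the bonds change the electronic energy at B3LYP-D3(BJ)/def2-SVP in the gas phase is 7.9 kcal/mol above the complex of the two partners, with C4-C3 at 2.57 Å (bond order 0.07), O8-C9 at 2.82 Å (0.04).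

The next thing to ask about is the top itself. Where does it stand? On this path the transition state lies at 20% of the stretch of the path in which the bonds change. And how high is it? The climb comes out as a barrier of 11.0 kcal/mol in electronic energy above the complex of the two partners at B3LYP-D3(BJ)/def2-SVP in the gas phase. Beside it we write the single-point value on the same geometry, a barrier of 13.9 kcal/mol in electronic energy above the complex of the two partners at ωB97M-V/def2-TZVP//B3LYP-D3(BJ)/def2-SVP in the gas phase.

Beyond the top we keep our eyes on the same two pairs of atoms, and we choose a point in the middle of the stretch. The things to read there are the sign of the energy and the two bond orders, the carbon-carbon contact next to the oxygen-carbon contact. In the computed path at 50% of the stretch of the path in which the bonds change the electronic energy at B3LYP-D3(BJ)/def2-SVP in the gas phase is 2.1 kcal/mol below the complex of the two partners, with C4-C3 at 1.77 Å (bond order 0.75), O8-C9 at 2.37 Å (0.35).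

That leaves the question of sequence for the two new bonds. Is there one stage here, or are there several? By the computed profile, the path runs in one stage. Within it, which of the two contacts does the ring wait for? As for the sequence, along the path O8-C9 lags behind C4-C3.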